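Which bonds between the labelled atoms have to be made and broken in `COC(=O)[C:1]1=[C:6](Oc2ccccc2)[N:10](C)[C:5](=[O:8])[C:3]1=[O:2]>>COC(=O)[C:1](/[C:6](Oc1ccccc1)=[N:10]/C)=[C:3]=[O:2].[C-:5]#[O+:8]`?

As drawn, from left to right, this step is a loss of carbon monoxide from a pyrrole-2,3-dione to an imidoylketene.

The bonds to break are N10-C5 and C5-C3, and no new bond forms between atoms that were apart. The reactant `COC(=O)[C:1]1=[C:6](Oc2ccccc2)[N:10](C)[C:5](=[O:8])[C:3]1=[O:2]` is a five-membered ring of C1, C6, N10, C5 and C3. C5 and C3 are neighbouring carbonyl carbons, bearing O8 and O2. C6 carries a phenoxy group, N10 a methyl group and C1 a methyl ester group, and the ring's carbon-carbon double bond joins C1 and C6. C5 is bonded to N10, C3 and O8 alone, with no hydrogen on it. Both bonds that break end at C5, which leaves with O8 as `[C-:5]#[O+:8]`, drawn with a negative formal charge on C5 and a positive one on O8. C5-O8 is a double bond in the reactant and a triple bond in that product. The atoms N10, C6, C1, C3 and O2 form an open chain in `C/[N:10]=[C:6](\Oc1ccccc1)[C:1](=[C:3]=[O:2])C(=O)OC`. N10-C6 rises to a double bond, and C6 is the carbon of an imine. C1-C6 drops to a single bond. C3-C1 rises to a double bond, and C1, C3 and O2 form the ketene unit, in which C3 has two double bonds and no other substituent.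

No structure was relaxed in a solvent model: each such model acts on the gas-phase geometries as they are; each barrier stands above the reactant at its lowest located minimum; the level is B3LYP-D3(BJ)/def2-SVP throughout, and the kind of energy is electronic.

In a conductor-like polarizable continuum model of acetonitrile this step's barrier is 48.9 kcal/mol; in the SMD (solvation model based on density) continuum model of acetonitrile it is 50.2 kcal/mol: a change of +1.3 kcal/mol.

Among the steps counted for the class, 245 in all, the barrier shifts by a median of +1.6 kcal/mol, in eight of ten steps by +1.3 kcal/mol to +1.9 kcal/mol; this step, itself counted, lies at the lower edge of that span.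

Should a further step of the class come up, the barrier in the SMD model of acetonitrile is estimated as the one in the conductor-like model of acetonitrile plus 1.6 kcal/mol; the margin on that is 0.3 kcal/mol (so far does the span reach from its median); such a margin leaves each model's own error aside.

This step's barrier by the rule is 48.9 kcal/mol plus 1.6 kcal/mol, which is 50.5 kcal/mol; the calculation in the SMD model of acetonitrile gives 50.2 kcal/mol; the two lie 0.3 kcal/mol apart, inside the margin; without the 1.6 kcal/mol of the rule the gap is 1.3 kcal/mol.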